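Note to self on this one. The forecaster could see the structures and which bonds change, and it could see no number from the calculation: no energy, no length, no bond order. The reaction as drawn: `CN(c1ccccc1)c1oc2ccccc2c(=O)c1[CH:1]=[O:7].C/[CH:6]=[CH:2]\[N:8]1CCC[C@H]1C(=O)[OH:3]>>CN(c1ccccc1)c1oc2ccccc2c(=O)c1[C@@H:1]([OH:7])[C@@H:6](C)/[CH:2]=[N+:8]1\CCC[C@H]1C(=O)[O-:3]`

The reaction is an addition of a proline enamine to an aldehyde.

Reading the drawing first. The substrate carries its aldehyde on a ring, with C1 double-bonded to O7. In the enamine, C6 bears the methyl group and is double-bonded to C2, and C2 is joined to N8. The proline ring of the enamine has five members. The acid group on that ring holds O3 and H3. Two bonds form, C1-C6 and O7-H3, and one breaks, H3-O3. As drawn, C2-C6 drops to a single bond, N8-C2 rises to a double bond and C1-O7 drops to a single bond. In the product, N8 carries a positive formal charge, O3 carries a negative one, and O7 bears the former H3.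

Now the forecast, retold for later comparison. The forecaster pictured a cyclic arrangement in which the acid would deliver H3 to O7 as C6 attacked C1. It judged that the ring around the aldehyde would make C1 a good electrophile. It thought that the amino group on the neighbouring ring carbon would temper this. The forecaster reasoned that a product with separated charges would be poorly stabilised in the given medium, so the transition state should not be very early. It expected H3 to have moved substantially so that no bare alkoxide would build up at O7. It concluded that C1-C6 should be fairly short for a forming bond, and that H3-O3 should be clearly stretched. It reasoned that the attraction of two sizeable partners would recover much of the intrinsic climb in electronic energy, since no entropy penalty would be included. The forecaster guessed that a positive barrier would remain.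

Now for the calculation itself.

A neural network potential, OrbMol v2, supplied both geometries and energies.

The scale is gas-phase electronic energy, and a barrier counts from the separated molecules, unless said otherwise.

The calculation assigns this step a barrier that comes to 5.1 kcal/mol. Only one starting conformer was followed.

The blind forecast of 5.0 kcal/mol for the barrier was 0.1 kcal/mol too low.

Next, the new carbon-carbon bond. The optimised structures have C1-C6 measuring 1.57 Å at the product end of the path and C1-C6 measuring 1.97 Å at the transition state.

The forecast of 2.02 Å for C1-C6 was 0.05 Å too long.

Before the moving hydrogen, a look at the bond orders. The Wiberg bond orders come from GFN2-xTB. The saddle point has a bond order of 0.44 for C1-C6 at the transition state. On the enamine side there are a bond order of 1.34 for C2-C6 and a bond order of 1.45 for N8-C2. The aldehyde side has a bond order of 1.41 for C1-O7. Around H3 there are a bond order of 0.17 for O7-H3 and a bond order of 0.67 for H3-O3.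

Now the lengths around that hydrogen, beginning on the side of O7. The computed structures have O7-H3 measuring 0.99 Å at the product end of the path and O7-H3 measuring 1.47 Å at the transition state. On the side of O3, the structures have H3-O3 measuring 0.98 Å at the reactant end of the path and H3-O3 measuring 1.04 Å at the transition state.

The forecast of 1.20 Å for H3-O3 was 0.16 Å too long. The potential was trained to reproduce ωB97M-V/def2-TZVPD. To match DFT on steps of this kind, the energy of the saddle point was lowered by three tenths of a kcal/mol.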